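The reactant `N=C1C[CH:7]([CH:3]=[O:9])[CH2:6]1` is a four-membered carbon ring. One ring carbon bears an exocyclic imine group, and the ring carbon opposite it, C7, bears a formyl group made up of C3, H3 and O9. Next to C7 stands the ring methylene carbon C6, which lies between C7 and the imine carbon and carries H6. The products are carbon monoxide `[O+:9]#[C-:3]`, the ring compound `[H]/N=C1\C[CH:7]=[CH:6]1` and the hydrogen molecule `[H][H]`. Reading one side against the other, C3-H3 breaks, C6-H6 breaks and C7-C3 breaks, while H3-H6 forms. In the drawn structures C7-C6 rises to a double bond, C3-O9 rises to a triple bond, and the carbonyl group leaves as carbon monoxide. The reacting atoms H3, C3, C7, C6 and H6 close a ring of five atoms at the transition state.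

What would one expect from these structures alone? The forecaster reasoned that two strong bonds from carbon to hydrogen and one carbon-carbon bond have to be given up with no polar help from the ring. It reasoned that the stable small molecules take shape only as the crest is passed, so that they should do nothing much for the saddle point, and the barrier was expected to lie well above that of ordinary pericyclic reactions. On the sequence, the forecaster thought that the formyl hydrogen would be the easiest to dislodge, so C3-H3 should weaken before H3-H6 builds up. The new bond between the hydrogens was expected only once both hydrogens are largely detached. The forecaster inferred that the saddle point would come late, with the hydrogens mostly transferred. It pictured a path that would run in two stages, with hydrogen transfer and formation of the hydrogen molecule to be followed by the loss of carbon monoxide.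

Two conventions are needed for the computed path. For the bonds, the bond orders are of Wiberg's kind, in the IAO basis and the charges are IAO charges. For the energies, energies are given in electronic energy at B3LYP-D3(BJ)/def2-SVP in the gas phase, unless something else is named, and a barrier is counted from the minimum at the reactant end of the path.

The place to begin is the reactant end of the stretch, where the thing to look at is the distance between the two hydrogens beside the three bonds that are to be given up: at 2% of the stretch of the path in which the bonds change the electronic energy at B3LYP-D3(BJ)/def2-SVP in the gas phase is 23.5 kcal/mol above the minimum at the reactant end of the path, with H3-H6 at 1.65 Å (bond order 0.02), C3-H3 at 1.14 Å (0.87), C6-H6 at 1.12 Å (0.88), C7-C3 at 1.74 Å (0.87).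

From there the question is how the two bonds from carbon to hydrogen relate to each other. According to the calculation, along the path C6-H6 and C3-H3 change together. Concerning the formyl hydrogen and the new bond, the blind forecast that C3-H3 would change before H3-H6 along the path stays open: the calculation does not settle it.

Next comes the crest itself. In the calculation, the transition state lies at 44% of the stretch of the path in which the bonds change. The blind forecast that the transition state would be late holds: judged by how far the bond changes have come, the transition state is late. The crest corresponds to a barrier in electronic energy above the minimum at the reactant end of the path at B3LYP-D3(BJ)/def2-SVP in the gas phase that comes to 74.3 kcal/mol. A single-point refinement on the same geometry yields a barrier in electronic energy above the minimum at the reactant end of the path at ωB97M-V/def2-TZVP//B3LYP-D3(BJ)/def2-SVP in the gas phase that comes to 78.4 kcal/mol. As to the height, the blind forecast of 78.0 kcal/mol for the barrier in electronic energy above the minimum at the reactant end of the path at B3LYP-D3(BJ)/def2-SVP in the gas phase came out 3.7 kcal/mol too high.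

Beyond the crest the bond to watch is the one that ties carbon monoxide to the ring, beside the hydrogen molecule. At the product end of the stretch the atoms stand as follows: at 98% of the stretch of the path in which the bonds change the electronic energy at B3LYP-D3(BJ)/def2-SVP in the gas phase is 58.7 kcal/mol above the minimum at the reactant end of the path, with H3-H6 at 0.76 Å (bond order 0.96), C3-H3 at 2.27 Å (0.03), C6-H6 at 2.39 Å (0.02), C7-C3 at 2.27 Å (0.14).

What remains is the shape of the path as a whole, and here the blind forecast that the path would run in two stages does not hold: the path has a single stage.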